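Notes to self on the ring closure of `[CH:3]#[N+:4][NH-:8]` with `C/[CH:6]=[CH:5]/C=O`. The ring of atoms in which the bonds change runs C3, N4, N8, C6, C5 and returns to C3: five atoms, three from the small nitrogen partner and two from the alkene of the aldehyde partner. The whole labelled reaction is `[CH:3]#[N+:4][NH-:8].C/[CH:6]=[CH:5]/C=O>>C[C@H:6]1[NH:8][N:4]=[CH:3][C@@H:5]1C=O`.

What the drawings say. In the three-atom partner C3 carries one hydrogen and is drawn with a triple bond to N4, which has the formal positive charge. N8 has one hydrogen and the formal negative charge. In the other partner C6 bears the methyl group and C5 bears the aldehyde group, and the two are joined by a double bond. In the product `C[C@H:6]1[NH:8][N:4]=[CH:3][C@@H:5]1C=O` two bonds are new. C3-C5 forms, and N8-C6 forms. C3-N4 is drawn as a double bond in the product, and C5-C6 drops to a single bond. The methyl group is still on C6 and the aldehyde group is still on C5, and both ring carbons are now stereocentres. In the transition state the aldehyde carbonyl group is s-trans to the reacting C5-C6 double bond.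

Questions to carry along the path. Where do the atoms of the two new bonds stand near the start of the stretch in which the bonds change, and what is the energy there? How high is the barrier? Where on the path does the transition state lie? Do C3-C5 and N8-C6 change as a pair or in sequence? Where does everything stand at the product end?

Conventions, so I can reread this cold: unless something else is named, an energy here is an electronic energy at B3LYP-D3(BJ)/def2-SVP in the gas phase, and a barrier is counted from the complex of the two partners. Also, bond orders are Wiberg bond orders in the IAO basis.

Start at the reactant end and look at the two gaps, carbon to carbon and nitrogen to carbon. In the calculation, at 4% of the stretch of the path in which the bonds change the electronic energy at B3LYP-D3(BJ)/def2-SVP in the gas phase is 6.3 kcal/mol above the complex of the two partners, with C3-C5 at 2.75 Å (bond order 0.05), N8-C6 at 2.64 Å (0.07).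

Next thing to look at is the top of the profile. The computed path has an 11.1 kcal/mol barrier in electronic energy above the complex of the two partners at B3LYP-D3(BJ)/def2-SVP in the gas phase. Energy recomputed on the same geometry gives an 11.5 kcal/mol barrier in electronic energy above the complex of the two partners at ωB97M-V/def2-TZVP//B3LYP-D3(BJ)/def2-SVP in the gas phase. As for its location, the transition state comes at 37% of the stretch of the path in which the bonds change. On character, judged by how far the bond changes have come, the transition state is early.

Now the question of sequence for the two new bonds. Along the path N8-C6 and C3-C5 change together. The midpoints of change are worth writing down for both: C3-C5 is half changed at 56% of the stretch of the path in which the bonds change, and N8-C6 is half changed at 55% of that stretch.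

Finally the product end. Look again at the same two distances and their bond orders, now inside a closed ring with the methyl and aldehyde groups on neighbouring carbons. The optimised path shows that at 99% of the stretch of the path in which the bonds change the electronic energy at B3LYP-D3(BJ)/def2-SVP in the gas phase is 40.9 kcal/mol below the complex of the two partners, with C3-C5 at 1.61 Å (bond order 0.92), N8-C6 at 1.63 Å (0.90).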